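Let us start with what you can read off the drawing: `Br[C@@H:9]1[CH2:2][CH:4]=[N:6]1>>Br/[CH:9]=[N:6]\[CH:4]=[CH2:2]`. What sits on the reacting atoms? On C9 you find a bromine atom and one hydrogen, and C9 is the stereocentre of the reactant as drawn. Bonded to C9 stands C2, a methylene carbon with its two hydrogens and nothing else. C4 carries one hydrogen, and N6 carries none. C4 and N6 share the double bond of the ring. The bromine atom is the one substituent on the ring, and its carbon is bonded to the nitrogen. That is the whole inventory, and it gives the step its name. The step drawn here, read from left to right, is a four-electron ring opening of a 1-azetine.

What exactly is the reactant, then? It is a four-membered ring of three carbons and one nitrogen. Walk round it and you go from C9 to C2, from C2 to C4, from C4 to N6, and from N6 back to C9. What is the product? It is an open chain of the same four atoms, now in the order C9, N6, C4, C2, with the bromine atom at one end and a methylene group at the other.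

Which bond breaks? C2-C9 breaks, and it is the one bond that the drawing shows as broken. Does anything form between atoms that were apart? No, the step joins no new pair of atoms. The other three ring bonds stay in place, and each changes its order. C2-C4 rises to a double bond. N6-C9 rises to a double bond. C4-N6 drops to a single bond. Count the double bonds and you find one in the reactant and two in the product, and the single bond between those two is C4-N6.

Now look at the groups again, this time in the product. The bromine atom stays on C9, which keeps its hydrogen as well and is now a doubly bonded carbon, and the stereocentre is gone. C2 is the methylene end of the chain, still with its two hydrogens, and C4 and N6 keep the hydrogen counts they had in the ring.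

A bond's progress is the share made of its change in Wiberg bond order from end to end of the path; the energies, electronic, in the gas phase, at B3LYP-D3(BJ)/def2-SVP, count from the minimum at the reactant end of the path. This step's barrier is 41.0 kcal/mol and its reaction energy -11.4 kcal/mol. At the saddle point C2-C9 measures 2.14 Å (bond order 0.58). 45%: so far the breaking bond has come at the saddle point; over 284 steps of the class, computed alike, the median is 46%, and the middle eight tenths run from 44% to 50%: this step lies at the lower edge of that span. Halved at the median of their reaction energies, -6.2 kcal/mol, these steps show a median of 45% at the saddle points of the more downhill half and of 47% in the other half: in this class the bonds have come less far at the saddle points of the more downhill steps; this step is of the more downhill half. Its class beside two others computed alike, in the order of their median reaction energies; each gives that median and the median of how far the bonds have come at the saddle points: 1,461 steps of the kind a 1,3-dipolar cycloaddition of a nitrile oxide to an alkene: -34.6 kcal/mol, 26%; 94 steps of the kind a six-electron ring closure of a dienylketene to a cyclohexa-2,4-dienone: -28.2 kcal/mol, 28%; this step's own class, 284 steps: -6.2 kcal/mol, 46%. At the more reliable ωB97M-V/def2-TZVP the median reaction energy for the 1,3-dipolar cycloaddition of a nitrile oxide to an alkene would be about -45 kcal/mol in place of -34.6 kcal/mol.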